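The same two reactants, `N[C:7](=O)[OH:6]` and `C=[C:2]=[CH:1]C`, can combine in two ways, and the fork lies in which oxygen of the acid group goes to carbon. In both channels C7, the carbon that carries the amino group and both oxygens, binds to C2, the middle carbon of the cumulated diene, and an oxygen binds to C1, the carbon next to the methyl group. In both, the terminal methylene group keeps its double bond to C2, and C1-C2 drops to a single bond.

Channel 1 is written `N[C:7](=O)[OH:6].C=[C:2]=[CH:1]C>>C=[C:2]([C:7](N)=O)[CH:1](C)[OH:6]`. Here the hydroxyl oxygen O6 is the one that goes to C1. C2-C7 forms, C1-O6 forms, and C7-O6 breaks. The product `C=[C:2]([C:7](N)=O)[CH:1](C)[OH:6]` is an open chain in which C7 remains the carbon of an amide group and O6 is the oxygen of an alcohol on C1.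

Channel 2 is written `N[C:7](O)=[O:5].C=[C:2]=[CH:1]C>>C=[C:2]1[C:7](N)(O)[O:5][CH:1]1C`. Here the doubly bonded oxygen O5 goes to C1. C2-C7 forms and C1-O5 forms, while C7-O5 drops to a single bond and stays in place. The product `C=[C:2]1[CH:1](C)[O:5][C:7]1(N)O` therefore holds a ring of four atoms, made of C1, C2, C7 and O5, and C7 carries the amino group and the hydroxyl group beside its two ring bonds.

In each channel the reacting atoms form a ring of four atoms at the transition state. Three questions are open. How far has each changing bond come at each saddle point? How evenly do the bonds share the change? How high is each barrier?

For the first question a measure is needed: the bond orders are of Wiberg's kind, in the IAO basis, at B3LYP-D3(BJ)/def2-SVP on the data set's geometries. In channel 1 C2-C7 stands at 62% of its change in bond order at the transition state of channel 1, and C1-O6 stands at 31% of its change in bond order. For the third of the changing bonds, C7-O6 stands at 36% of its change in bond order. On the two bonds to carbon and oxygen, at the transition state of channel 1, C2-C7 is further along than C1-O6. In the same picture, C2-C7 is further along than C7-O6 at the transition state of channel 1. Over all three, on average the three forming and breaking bonds stand at 43% of their change in bond order at the transition state of channel 1, and the transition state of channel 1 is central.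

In channel 2 C2-C7 stands at 38% of its change in bond order at the transition state of channel 2, and C1-O5 stands at 37% of its change in bond order. For the pair, on average the two forming bonds stand at 37% of their change in bond order, and the transition state of channel 2 is early.

The bond common to both channels can be set side by side: the share of its change in bond order that C2-C7 has made at the transition state of channel 2, 38%, is smaller than that at the transition state of channel 1, 62%. On the evenness of the change, the synchronicity at the transition state of channel 2, 0.98, is larger than that at the transition state of channel 1, 0.78.

Now the energies, for which a convention is needed: what follows is electronic energy at B3LYP-D3/TZVP in the gas phase wherever nothing else is named, with each barrier counted from the separate reactants, each as the data set optimised it on its own. The energies are the RGD1 data set's own, at B3LYP-D3/TZVP; the set assigned each saddle point to its reaction with a trained classifier and reports no path followed from any of them at a DFT level; bond orders and charges are ours, at B3LYP-D3(BJ)/def2-SVP on the data set's geometries. For the two product sides the calculation finds that the reaction energy in electronic energy at B3LYP-D3/TZVP in the gas phase (between the molecules of the two sides, each as the data set optimised it on its own) on channel 2, 4.4 kcal/mol, is higher than that on channel 1, -24.6 kcal/mol. For the two saddle points, going from channel 1 to channel 2 raises the barrier in electronic energy at B3LYP-D3/TZVP in the gas phase (above the separate reactants, each as the data set optimised it on its own) by 4.5 kcal/mol, from 50.6 kcal/mol to 55.1 kcal/mol. No winner is named among these channels: the data set holds further channels from this reactant that are not told here.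

Does the share of change made by the common carbon-carbon bond go along with the barrier in these two channels? In this pair the lower barrier in electronic energy at B3LYP-D3/TZVP in the gas phase goes with the larger share of its change in bond order that C2-C7 has made at the transition state.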